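`C[C:3](C)([S@@+:1](c1ccc(C#N)cc1)[CH2-:8])[CH3:2]>>N#Cc1ccc([S:1][CH3:8])cc1.C[C:3](C)=[CH2:2]`

`COC[S@@+:1]([CH2-:8])[C:3](C)(C)[CH3:2]>>COC[S:1][CH3:8].C[C:3](C)=[CH2:2]`

The two reactions shown share their class: either one, taken from left to right as drawn, is an alpha',beta elimination of a free sulfonium ylide over five centres, the ylide carbon taking the beta hydrogen, giving an alkene and a sulfide.

A single group on S1 is changed between the two structures: the 4-cyanophenyl member carries a 4-cyanophenyl ring there, the methoxymethyl member a methoxymethyl group. The left-hand side of each reaction is one molecule, a sulfonium ylide. Its formally positive S1 bears that group, the formally negative methylene carbon C8 and the quaternary carbon C3 of a tert-butyl group; C2 is a methyl carbon of the tert-butyl group, and H2 is a hydrogen on C2. The right-hand side of each reaction is two molecules: a neutral sulfide, in which C8 and H2 now belong to a methyl group on S1, and the alkene, in which C2 and C3 are the doubly bonded carbons. In both reactions the C8-H2 bond is new, the C2-H2 and C3-S1 bonds are gone, and C2-C3 rises to a double bond. On both sides of each reaction the changed group sits on S1, an atom whose bonds change, and it ends up in the sulfide. Its cyano group stands para to the ring carbon bonded to S1; its methoxy oxygen stands on the methylene carbon bonded to S1.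

A reaction energy is, for both members, the difference between the separate, relaxed molecules of the two sides, left-hand side subtracted from right-hand side; neither the kind of energy nor the medium changes: each number is an electronic reaction energy in the gas phase; a difference of 1.0 kcal/mol or less is too close to call; above that, the lower reaction energy is the more negative or less positive one; structures are not part of the comparison: reactants and products are those optimised at B3LYP-D3(BJ)/def2-SVP for both levels.

For the reaction energy at M06-2X/def2-TZVP the calculation returns -32.5 kcal/mol for the 4-cyanophenyl member and -33.8 kcal/mol for the methoxymethyl member; the difference comes to 1.3 kcal/mol, and the lower value belongs to the methoxymethyl member.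

The 4-cyanophenyl member has a reaction energy of -31.2 kcal/mol at ωB97M-V/def2-TZVP, the methoxymethyl member one of -33.5 kcal/mol: a difference of 2.3 kcal/mol, and the methoxymethyl member lies lower.

On paper, the methoxymethyl member's reaction forwards and the 4-cyanophenyl member's backwards add up to an exchange, whose energy is the methoxymethyl member's reaction energy less the 4-cyanophenyl member's.

As the level changes, the 4-cyanophenyl member's reaction energy shifts by +1.3 kcal/mol, the methoxymethyl member's by +0.3 kcal/mol: the difference goes from -1.3 kcal/mol to -2.3 kcal/mol, a change of 1.0 kcal/mol.

Within the class (45 counted pairs from 38 reactions), a reaction energy shifts by 0.9 kcal/mol in the median, a difference by 0.4 kcal/mol (sizes only); eight in ten differences change by 0.9 kcal/mol at most; ranking is possible at M06-2X/def2-TZVP for 30 pairs: at ωB97M-V/def2-TZVP the ranking comes out the same in 27, opposite in none, too close to call in 3; this pair is one of the pairs counted for the class.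

If a further pair from the class is to be judged, take the difference at ωB97M-V/def2-TZVP to be its value at M06-2X/def2-TZVP: within 0.9 kcal/mol of that value eight times out of ten; of the 30 ranked pairs the ranking survives in 27; single reaction energies are shifted at least twice as much, 0.9 kcal/mol against 0.4 kcal/mol in the median; agreement between the two settings is counted; the accuracy of either level is a separate matter.

This pair's own difference changes by 1.0 kcal/mol between the two settings, outside the rule's 0.9 kcal/mol; and the methoxymethyl member keeps the lower reaction energy from M06-2X/def2-TZVP to ωB97M-V/def2-TZVP.

How often such an estimate holds was counted on some computed cases of the class; for further cases it may hold less often.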